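Which bonds change in the step `c1(c(n(c(C)c([c:3]1)-c1ccccc1)Cc1ccc(cc1)F)=O)N(C[CH:6]=[CH2:2])C(C1CCCCCC1)=O>>C1CC(C(N2C[C@@H:6]([CH2:2])[c:3]3c(-c4ccccc4)c(C)n(Cc4ccc(cc4)F)c(=O)c32)=O)CCCC1`, what does its transition state look like, and how high is its barrier?

C3 belongs to a six-membered ring that also holds a ring nitrogen and a ring carbonyl; as drawn it bears no hydrogen and carries the unpaired electron. One neighbour of C3 bears the phenyl group. The other neighbour bears the amide nitrogen, which carries the cycloheptane carbonyl group and the allyl group. The ring nitrogen bears the fluorobenzyl group, and the ring carbon next to it bears the methyl group. In the allyl group a methylene links the amide nitrogen to C6, which bears one hydrogen and is double-bonded to the terminal carbon C2.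

The drawing shows a five-membered ring closure by an aryl radical onto an allyl group.

C6-C3 forms and C2-C6 falls to a single bond. In the product C2 is a methylene end that carries the unpaired electron, attached to the new ring at C6.

How long is the forming bond at the saddle point, and how far has C2-C6 stretched there? The transition state shows a C6-C3 distance of 2.31 Å in the transition structure and C2-C6 at 1.35 Å at the saddle. The flanking structures give C2-C6 at 1.32 Å in the path's first minimum and C2-C6 at 1.48 Å at the product end. The new bond stands as C6-C3 at 1.53 Å in the path's last minimum.

How large is the barrier, and where does the step finish? For the energies, the zero is the reactant-side minimum, with gas-phase electronic energy. OrbMol v2 (a neural network potential) gave the energies and structures. This step has a 2.4 kcal/mol barrier. Its balance is a -30.9 kcal/mol reaction energy between the path's two minima. The barrier rests on one starting conformer. The potential imitates ωB97M-V/def2-TZVPD.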